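`CCC[C@@H:5]([CH2:1]C)[N+:4](C)(C)[O-:6]`

Bonds to make and break: H1-O6 on the one side, H1-C1 and C5-N4 on the other, all in `CCC[C@@H:5]([CH2:1]C)[N+:4](C)(C)[O-:6]>>CCC/[CH:5]=[CH:1]/C.C[N:4](C)[OH:6]`. The step drawn here, read from left to right, is a Cope elimination. The reactant is one overall neutral molecule with two formal charges, an amine oxide with plus on N4 and minus on O6. N4 holds four substituents: two methyl groups, O6 and C5. C5 is a stereocentre, drawn with one hydrogen, a propyl chain, N4 and C1. C1 is the methylene carbon of an ethyl group: it bears a methyl group and two hydrogens, and one of those hydrogens is called H1 here. C1 and C5 are neighbours, with H1 on the one and N4 on the other. H1-O6 forms as H1-C1 breaks, and C5-N4 breaks in the same step. One molecule gives two. In the hydrocarbon, a six-carbon alkene, C1-C5 rises to a double bond, drawn trans: C1 now bears the methyl group and one hydrogen, C5 the propyl chain and one hydrogen. The other product is a hydroxylamine, and it carries no formal charges. Both barriers start from the reactant at its lowest located minimum; B3LYP-D3(BJ)/def2-SVP is the level of geometries, harmonic frequencies and energies alike; the gas is ideal, 1 atm, 298.15 K; in this class one molecule passes through the saddle point. To the electronic barrier are added the changes in zero-point energy and thermal enthalpy and the entropy term, which is minus the temperature times the change in entropy. For this step the calculation gives 16.2 kcal/mol in electronic energy and 11.3 kcal/mol in free energy: its correction is -4.9 kcal/mol. One molecule keeps its translation and nearly all its rotation: the entropy term alone comes to -0.6 kcal/mol. 86 steps counted for the class: a median correction of -4.5 kcal/mol, four in five between -5.5 kcal/mol and -3.5 kcal/mol; this step's correction lies inside that range. For a further step of the class: its electronic barrier less 4.5 kcal/mol, margin 1.0 kcal/mol: enough in at least four of five counted steps. Checked on this step itself: 11.7 kcal/mol from the rule, 11.3 kcal/mol from the calculation, a distance of 0.4 kcal/mol, inside the margin. With the geometries unchanged, a better level, ωB97M-V/def2-TZVP, gives this step an electronic barrier of 26.5 kcal/mol.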